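`CC(C)C[CH:4]=[CH2:7].C[C:2](=[O:1])[O:10][OH:8]>>CC(C)C[C@H:4]1[CH2:7][O:8]1.C[C:2]([OH:1])=[O:10]`

`CC(C)(C)[CH:4]=[CH2:7].C[C:2](=[O:1])[O:10][OH:8]>>CC(C)(C)[C@@H:4]1[CH2:7][O:8]1.C[C:2]([OH:1])=[O:10]`

The two reactions drawn here belong to one class: read from left to right, each is an epoxidation of an alkene by a peracid (the Prilezhaev reaction).

The single change between the two structures is the group on C4: the isobutyl member carries an isobutyl group there, the tert-butyl member a tert-butyl group. C4 is one of the two alkene carbons and gains a bond in the reaction, so the changed group sits directly on a reacting atom. In the isobutyl member, a methylene carbon links C4 to a branching carbon that bears two methyl groups. In the tert-butyl member, C4 is bonded directly to a quaternary carbon that bears three methyl groups. C7, the other alkene carbon, is a terminal methylene in each alkene. Both members use the same peracid: C2 carries a methyl group, the carbonyl oxygen O1 and the peroxy chain running from O10 through O8 to H8. In both members, C7-O8, C4-O8 and H8-O1 form, and O8-H8 and O8-O10 break. C7-C4 drops to a single bond, C2-O1 drops to a single bond, and O10-C2 rises to a double bond. Each member gives acetic acid and an epoxide, a three-membered ring of two carbons and one oxygen, whose substituted ring carbon carries the group named by the member.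

No lower barrier is named where the two lie within 1.0 kcal/mol; electronic energy and the gas phase apply to every barrier here; both levels use one set of geometries, optimised at B3LYP-D3(BJ)/def2-SVP; either member's barrier starts from the separated molecules.

At M06-2X/def2-TZVP the calculation gives 27.8 kcal/mol for the isobutyl member and 26.7 kcal/mol for the tert-butyl member, a gap of 1.1 kcal/mol with the tert-butyl member as the lower.

The barriers at ωB97M-V/def2-TZVP are 23.8 kcal/mol for the isobutyl member and 22.8 kcal/mol for the tert-butyl member; with 1.0 kcal/mol between the two, the barriers are too close to call.

The change from M06-2X/def2-TZVP to ωB97M-V/def2-TZVP moves the isobutyl member's barrier by -4.0 kcal/mol and the tert-butyl member's by -3.9 kcal/mol; the gap between the two, counted as the tert-butyl member's barrier less the isobutyl member's, changes from -1.1 kcal/mol to -1.0 kcal/mol, by 0.1 kcal/mol.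

Taking the counted pairs of the class together, 570 pairs of 412 reactions, barriers move by 4.1 kcal/mol in the median, gaps by 0.2 kcal/mol, each taken without its sign; in eight of ten pairs the gap moves by 0.5 kcal/mol at most; the order that is called at M06-2X/def2-TZVP, in 443 pairs, stands at ωB97M-V/def2-TZVP in 422, is turned round in none and is too close to call in 21; this pair is among those counted.

If a further pair of this class is in question, the gap at M06-2X/def2-TZVP carries over to ωB97M-V/def2-TZVP as it is, within 0.5 kcal/mol in eight cases of ten; against a gap's 0.2 kcal/mol, a barrier's own median move is 4.1 kcal/mol: twice as much or more; these numbers leave aside how near either level comes to the truth.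

Here the gap moves by 0.1 kcal/mol, which is within the allowance of 0.5 kcal/mol; the pair's order, called at M06-2X/def2-TZVP, comes too close to call at ωB97M-V/def2-TZVP.

How often such an estimate holds was counted on some computed cases of the class; for further cases it may hold less often.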